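Which bonds change in the step `COC(OC)[C:6](=[O:7])[CH2:3][B:4]1OCCCO1>>COC(OC)[C:6]([O:7][B:4]1OCCCO1)=[CH2:3]`, and how does its barrier stand among the steps of its class? The carbonyl carbon C6 carries O7 and has two carbon neighbours: the carbon of a dimethoxymethyl group, which bears two methoxy groups and one hydrogen, and the methylene carbon C3. C3 bears two hydrogens and boron B4, and B4 also bears two oxygens. The boron-bearing ring has six members: boron, two oxygens and three methylene carbons. The step drawn here, read from left to right, is a 1,3-shift of boron from carbon to oxygen in an alpha-boryl ketone. In the reactant, O7 has C6 as its one neighbour. B4-C3 breaks and B4-O7 forms. C6-O7 drops to a single bond, and C3-C6 rises to a double bond. The product is new in two places: O7 links C6 to B4, which now bears three oxygens, and C3 is a terminal methylene carbon with boron gone from it. The geometries come from B3LYP-D3(BJ)/def2-SVP; the barriers, electronic energies in the gas phase, count from the reactant at its lowest located minimum. 31.0 kcal/mol at B3LYP/def2-SVP, 33.8 kcal/mol at B3LYP-D3(BJ)/def2-SVP: this step's barrier moves by +2.8 kcal/mol between the two. The moves of 88 steps computed alike in its class have the median +0.9 kcal/mol; eight of ten are found in the span from 0.0 kcal/mol to +2.4 kcal/mol: this step lies over the upper end of that span. A median move of +0.9 kcal/mol is less than the scatter around it: the allowance counts for more than the median; for a next step computed alike expect the barrier at B3LYP-D3(BJ)/def2-SVP within 1.5 kcal/mol of its barrier at B3LYP/def2-SVP plus the class's median: it held in eight of ten or more of these steps. With no median added, this step's two barriers, 31.0 kcal/mol and 33.8 kcal/mol, are 2.8 kcal/mol apart; the sum with the median is 31.9 kcal/mol, 1.9 kcal/mol the distance left: outside the allowance. This step is itself among the 88 steps counted.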